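`CC/[C:4](C)=[S+:9]/[O-:7].CC(=O)[C:6]#[CH:1]`

Study notes, sulfine step. The ring to hold in mind has five atoms, C4, S9, O7, C6 and C1, and every bond that changes here lies in it. Three of these atoms come from one molecule, two from the other. The reaction as drawn is `CC/[C:4](C)=[S+:9]/[O-:7].CC(=O)[C:6]#[CH:1]>>CC[C@@:4]1(C)[S:9][O:7][C:6](C(C)=O)=[CH:1]1`. As drawn, from left to right, this step is a 1,3-dipolar cycloaddition of a sulfine (a thiocarbonyl oxide) to an alkyne.

Now the left side, molecule by molecule. In `CC/[C:4](C)=[S+:9]/[O-:7]`, C4 carries a methyl group and an ethyl group and is joined by a double bond to S9, and S9 carries O7. S9 is drawn with a plus sign and O7 with a minus sign, so the chain C4, S9, O7 is the three-atom unit of the ring. The other molecule is `[CH:1]#[C:6]C(C)=O`: C1 is the terminal alkyne carbon with its hydrogen, and C6 is the inner alkyne carbon, which holds the acetyl group. On the right, `CC[C@:4]1(C)[CH:1]=[C:6](C(C)=O)[O:7][S:9]1` has the five-membered ring closed, with the ethyl and methyl groups still on C4, the acetyl group still on C6 and the hydrogen still on C1.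

Comparing the two sides gives the list of changes. Two bonds form, C4-C1 and O7-C6, and both are new ring bonds. C4-S9 drops to a single bond. C1-C6 is triple on the left and double on the right. In the drawn ring, C4 holds four different groups: ethyl, methyl, S9 and C1.

The two new bonds are the ones to track along the path. In what comes, by bond order is meant the Wiberg bond order in the IAO basis, by charge the IAO charge.

Open questions for the walk along the path. Where does the transition state lie? How high is it? And do C4-C1 and O7-C6 change together, or one after the other?

Before any energy, the convention: barriers are counted from the complex of the two partners; unless something else is named they are given in electronic energy, in the gas phase, at B3LYP-D3(BJ)/def2-SVP.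

Look at the two gaps in the ring, C4 to C1 and O7 to C6. At 1% of the stretch of the path in which the bonds change the electronic energy at B3LYP-D3(BJ)/def2-SVP in the gas phase is 10.4 kcal/mol above the complex of the two partners, with C4-C1 at 2.57 Å (bond order 0.07), O7-C6 at 2.66 Å (0.04).

Next stop is the top of the climb. Where is it? The transition state comes at 33% of the stretch of the path in which the bonds change. Judged by how far the bond changes have come, the transition state is early. The climb comes out as a barrier in electronic energy above the complex of the two partners at B3LYP-D3(BJ)/def2-SVP in the gas phase that comes to 18.6 kcal/mol. Beside it stands a barrier in electronic energy above the complex of the two partners at ωB97M-V/def2-TZVP//B3LYP-D3(BJ)/def2-SVP in the gas phase that comes to 25.7 kcal/mol.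

Back to the two new bonds and the open question about them. As for the sequence, along the path C4-C1 changes before O7-C6. Where on the path does each one stand? C4-C1 is half changed at 38% of the stretch of the path in which the bonds change, and O7-C6 is half changed at 63% of that stretch. Do the changes fall into separate stages, or into a single one? Along the path the bonds change in one stage.

Last look: the other side of the saddle point, with the same two gaps in the ring in view. At 75% of the stretch of the path in which the bonds change the electronic energy at B3LYP-D3(BJ)/def2-SVP in the gas phase is 7.5 kcal/mol below the complex of the two partners, with C4-C1 at 1.58 Å (bond order 0.93), O7-C6 at 1.84 Å (0.70). The point at 75% of that stretch is not the path's end: its energy stands 48.1 kcal/mol above the minimum at the product end of the path. The step has a reaction energy in electronic energy between the minima at the two ends of the path at B3LYP-D3(BJ)/def2-SVP in the gas phase that comes to -55.6 kcal/mol. A basis as small as def2-SVP describes oxidised sulfur poorly. This step's reaction energy is better taken from ωB97M-V/def2-TZVP, which on the same geometries gives -47.0 kcal/mol.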